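What sits on the reacting atoms of the step `N[C:6](=O)[N:7](O)[CH2:5]O>>O/[N:7]=[CH:5]/O.N[CH:6]=O`? C6 is a carbonyl carbon: it bears a doubly bonded oxygen and an amino group, and its third neighbour is N7. N7 bears a hydroxyl group and stands between C6 and C5. C5 bears a hydroxyl group and two hydrogens, of which H5 is one. The reactant `NC(=O)N(O)CO` is thus a urea with one plain amino group on its carbonyl carbon, while its other nitrogen carries a hydroxyl group and a hydroxymethyl group.

The steps of its class are taken from two public data sets and computed anew: those in which the same pattern of bonds between the same elements forms, breaks and changes in order.

Which bonds change? H5 passes from C5 to C6: the C5-H5 bond breaks and the C6-H5 bond forms. In the same step the N7-C6 bond breaks, and the C5-N7 bond rises to a double bond. The carbonyl oxygen, the amino group and the two hydroxyl groups stay where they are drawn, each on its own atom.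

What shape do the reacting atoms take on the way? At the saddle point C5, N7, C6 and H5 form a ring of four atoms.

What comes out of it? One molecule gives two. C6 now bears the former H5 in place of N7, and that fragment is formamide, `NC=O`. The other fragment, `O/[CH:5]=[N:7]/O`, has the new double bond between C5 and N7, with a single hydrogen left on C5.

On geometries from B3LYP-D3(BJ)/def2-SVP throughout: electronic energies in the gas phase, with barriers from the minimum at the reactant end of the path. At M06-2X/def2-TZVP this step's barrier is 76.5 kcal/mol, at ωB97M-V/def2-TZVP 74.5 kcal/mol: a move by -2.0 kcal/mol. Eight of ten of the 86 steps of its class computed alike show a move between -2.0 kcal/mol and -0.3 kcal/mol, with a median of -1.1 kcal/mol: this step lies at the lower edge of that span. For a next step of this class computed alike: add the class's median to the barrier at M06-2X/def2-TZVP and allow for 0.9 kcal/mol: in eight of ten or more of these steps the sum lay that near the barrier at ωB97M-V/def2-TZVP. For this step the sum is 75.4 kcal/mol and the barrier at ωB97M-V/def2-TZVP 74.5 kcal/mol: 0.9 kcal/mol apart, within the allowance; with nothing added the two barriers lie 2.0 kcal/mol apart; this step is itself among the 86 steps counted.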